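`CCOC(=O)[C@H:2]([CH:7]=[CH2:1])[N+:8](C)(C)[O-:9]>>CCOC(=O)/[CH:2]=[CH:7]\[CH2:1][O:9][N:8](C)C`

`COC(OC)[C@H:2]([CH:7]=[CH2:1])[N+:8](C)(C)[O-:9]>>COC(OC)/[CH:2]=[CH:7]\[CH2:1][O:9][N:8](C)C`

The pair shown is made of two reactions of a single class: each time, from left to right as drawn, a [2,3]-Meisenheimer rearrangement of an allylic amine oxide.

Both members share one reacting core, with the same labels on the same atoms. On the left-hand side of each stands a single molecule: N8 carries a formal positive charge, O9 a formal negative one, and N8 also bears two methyl groups and C2. C2 bears a vinyl unit as well, with C7 joined to it and a double bond between C7 and the terminal methylene carbon C1. On the right-hand side stands again a single molecule, now with no formal charges. C1-O9 forms, and O9 now links C1 to N8. C2-N8 breaks. C7-C2 rises to a double bond, and C1-C7 drops to a single bond. The one changed group is the substituent on C2: the ethoxycarbonyl member has a carbonyl carbon bound to C2, carrying an ethoxy group, and the dimethoxymethyl member has a carbon bound to C2, carrying two methoxy groups and a hydrogen. On the left-hand side this group sits on C2, an atom whose bonds change, and C2 is also the carbon that holds N8. On the right-hand side it sits on C2 again, now a carbon of the new double bond.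

Reactants and products keep their gas-phase structures, and the solvent model is applied to these in a single-point calculation; either member's reaction energy is a difference between the reactant and the product, each at its lowest located minimum: right-hand side less left-hand side; two reaction energies within 1.0 kcal/mol of each other are too close to call; otherwise the more negative one is named as the lower; neither the kind of energy nor the level changes: each number is an electronic reaction energy at B3LYP-D3(BJ)/def2-SVP.

Taken in the gas phase, the reaction energy is -19.3 kcal/mol in the ethoxycarbonyl member's case and -16.1 kcal/mol in the dimethoxymethyl member's; the difference comes to 3.2 kcal/mol, and the lower value belongs to the ethoxycarbonyl member.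

The reaction energies in a conductor-like polarizable continuum model of toluene are -15.4 kcal/mol (the ethoxycarbonyl member) and -12.5 kcal/mol (the dimethoxymethyl member): a difference of 2.9 kcal/mol, and the ethoxycarbonyl member lies lower.

The difference, the dimethoxymethyl member's reaction energy less the ethoxycarbonyl member's, is what a formal exchange would cost or give: the dimethoxymethyl member's reaction forwards together with the ethoxycarbonyl member's backwards.

Putting the conductor-like model of toluene in place of the gas phase shifts the ethoxycarbonyl member's reaction energy by +3.9 kcal/mol and the dimethoxymethyl member's by +3.6 kcal/mol: the difference goes from +3.2 kcal/mol to +2.9 kcal/mol, a change of 0.3 kcal/mol.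

For this class the count runs over 128 pairs, which draw on 81 reactions: the median sizes are 3.6 kcal/mol for the shift of a reaction energy and 0.4 kcal/mol for the change of a difference; in eight pairs out of ten the change stays at 0.7 kcal/mol or less; of 81 pairs with a lower member in the gas phase, that member is still the lower in the conductor-like model of toluene in 77, the other one in none, and the call is too close in 4; this pair is one of the pairs counted for the class.

If a further pair from the class is to be judged, the difference in the gas phase serves as the estimate in the conductor-like model of toluene, to within 0.7 kcal/mol eight times out of ten; in 77 of the 81 ranked pairs the lower member stays the same; one reaction energy alone shifts by 3.6 kcal/mol in the median, at least double the 0.4 kcal/mol of a difference; agreement between the two settings is counted; the accuracy of the continuum model is a separate matter.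

In this pair the difference changes by 0.3 kcal/mol, within the rule's 0.7 kcal/mol; the ethoxycarbonyl member stays the lower member, in the gas phase and in the conductor-like model of toluene.

How often such an estimate holds was counted on some computed cases of the class; for further cases it may hold less often.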